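`C[N+:9](=[CH2:1])[N-:8]C(=O)C(F)(F)F.C[CH:7]=[CH2:6]>>C[N:9]1[CH2:1][C@@H:7](C)[CH2:6][N:8]1C(=O)C(F)(F)F`

`C[N+:9](=[CH2:1])[N-:8]C(=O)C(F)(F)F.O=C(C(F)(F)F)[CH:7]=[CH2:6]>>C[N:9]1[CH2:1][C@H:7](C(=O)C(F)(F)F)[CH2:6][N:8]1C(=O)C(F)(F)F`

Taken from left to right as drawn, each of the two reactions is a 1,3-dipolar cycloaddition of an azomethine imine to an alkene.

Both members start from the same azomethine imine on the left-hand side. In it, the methylene carbon C1 is double-bonded to N9, which carries a methyl group and the formal positive charge; N9 is bonded to N8, which carries a trifluoroacetyl group and the formal negative charge. The second molecule on the left-hand side is in each case a terminal alkene with the double bond C7-C6, where C6 is a methylene end and C7 bears one hydrogen and one further group. That group is the one change between the members: a methyl group in the methyl member, and in the trifluoroacetyl member a trifluoroacetyl group bonded through its carbonyl carbon. The right-hand side of each reaction is a single uncharged molecule with a saturated five-membered ring running N9, C1, C7, C6, N8. Two bonds are new on that side, C1-C7 and N8-C6. C1-N9 drops to a single bond, and C7-C6 drops to a single bond. The formal charges on N9 and N8 are gone. The changed group sits directly on an atom whose bonds change: on the left-hand side C7 is an alkene carbon, on the right-hand side a ring carbon between C1 and C6. The right-hand ring of the trifluoroacetyl member carries two trifluoroacetyl groups, one on N8 and one on C7.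

Structures are not part of the comparison: reactants and products are those optimised at B3LYP-D3(BJ)/def2-SVP for both levels; either member's reaction energy is a difference between the separate, relaxed molecules of the two sides: right-hand side less left-hand side; two reaction energies within 1.0 kcal/mol of each other are too close to call; otherwise the more negative one is named as the lower; the reaction energies compared are electronic ones, for the gas phase.

For the reaction energy at B3LYP-D3(BJ)/def2-SVP the calculation returns -44.3 kcal/mol for the methyl member and -43.2 kcal/mol for the trifluoroacetyl member: the methyl member is lower in reaction energy by 1.1 kcal/mol.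

The reaction energies at B3LYP-D3(BJ)/def2-TZVP are -35.5 kcal/mol (the methyl member) and -33.0 kcal/mol (the trifluoroacetyl member); the methyl member's reaction energy is the lower of the two, by 2.5 kcal/mol.

The difference, the trifluoroacetyl member's reaction energy less the methyl member's, is what a formal exchange would cost or give: the trifluoroacetyl member's reaction forwards together with the methyl member's backwards.

On going from B3LYP-D3(BJ)/def2-SVP to B3LYP-D3(BJ)/def2-TZVP the reaction energy of the methyl member shifts by +8.8 kcal/mol, the one of the trifluoroacetyl member by +10.2 kcal/mol: the difference goes from +1.1 kcal/mol to +2.5 kcal/mol, a change of 1.4 kcal/mol.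

Within the class (288 counted pairs from 303 reactions), the median shift of a reaction energy is 8.8 kcal/mol in size, the median change of a difference 0.5 kcal/mol; eight in ten differences change by 1.1 kcal/mol or less; 200 pairs can be ranked at B3LYP-D3(BJ)/def2-SVP, and at B3LYP-D3(BJ)/def2-TZVP the ranking is unchanged in 179, reversed in none and lost, as too close, in 21; the pairs counted for the class include this pair.

Looking ahead to the next pair of this class, carry the difference at B3LYP-D3(BJ)/def2-SVP over unchanged; eight times out of ten the difference at B3LYP-D3(BJ)/def2-TZVP lies within 1.1 kcal/mol of that; of the 200 ranked pairs the ranking survives in 179; single reaction energies are shifted at least twice as much, 8.8 kcal/mol against 0.5 kcal/mol in the median; whether either level is right in itself, these counts do not say.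

In this pair the difference changes by 1.4 kcal/mol, outside the rule's 1.1 kcal/mol; the methyl member stays the lower member, at B3LYP-D3(BJ)/def2-SVP and at B3LYP-D3(BJ)/def2-TZVP.

How often such an estimate holds was counted on some computed cases of the class; for further cases it may hold less often.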